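Let us put the step on the board: `C1CC1[N+:5](=[CH2:2])[O-:4].FC(F)(F)[C:6]1=[CH:7]CCC1>>FC(F)(F)[C@:6]12CCC[C@H:7]1[CH2:2][N:5](C1CC1)[O:4]2`. Two bonds have to be made, C2-C7 and O4-C6. C2-N5 drops to a single bond, and C7-C6 drops to a single bond as well. In the drawing of the left side, N5 bears a formal positive charge and O4 a formal negative charge, while the right side shows neither charge. N5 also carries the cyclopropyl ring and keeps its bond to O4. C6 carries the trifluoromethyl group, and both C6 and C7 belong to a ring of five carbons.

The step drawn here, read from left to right, is a 1,3-dipolar cycloaddition of a nitrone to an alkene. The group on the reacting carbon of the ring sits under the dipole's middle atom, and the ring that holds the reacting double bond points away from that atom.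

At the saddle point the reacting atoms form a ring of five atoms: C2, N5, O4, C6 and C7. That saddle point and the minima on both sides are optimised at B3LYP-D3(BJ)/def2-SVP, and every other level on our board is a single point on those geometries. So we have three questions to write down. How high does the saddle point stand above the two separated molecules? What energy separates the two sides of the step? And how far does the barrier differ from level to level?

The setting, unless another is named: electronic energy, B3LYP-D3(BJ)/def2-SVP, the gas phase, with a barrier measured from the separated molecules. The top line of our board holds a 7.1 kcal/mol barrier at B3LYP-D3(BJ)/def2-SVP in the gas phase, in electronic energy, above the separated molecules. We keep the first part of the level's name, change the basis set, and write down a 7.0 kcal/mol barrier at B3LYP-D3(BJ)/6-31G(d)//B3LYP-D3(BJ)/def2-SVP in the gas phase, in electronic energy, above the separated molecules. The third line, with the dispersion term gone from the name, carries a 16.7 kcal/mol barrier at B3LYP/6-31G(d)//B3LYP-D3(BJ)/def2-SVP in the gas phase, in electronic energy, above the separated molecules.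

Now the two sides of the step, in a row of their own. The row opens with a -35.0 kcal/mol reaction energy at B3LYP-D3(BJ)/def2-SVP in the gas phase, in electronic energy, between the separate, relaxed molecules of the two sides. Next to it we write a -36.1 kcal/mol reaction energy at B3LYP-D3(BJ)/6-31G(d)//B3LYP-D3(BJ)/def2-SVP in the gas phase, in electronic energy, between the separate, relaxed molecules of the two sides. The row closes with a -28.4 kcal/mol reaction energy at B3LYP/6-31G(d)//B3LYP-D3(BJ)/def2-SVP in the gas phase, in electronic energy, between the separate, relaxed molecules of the two sides.

Let us return to the barriers and set each entry against the top line, taking the lines in the order we wrote them. For the line with the new basis set, going from B3LYP-D3(BJ)/def2-SVP to B3LYP-D3(BJ)/6-31G(d)//B3LYP-D3(BJ)/def2-SVP, in electronic energy in the gas phase, moves the barrier, counted from the separated molecules, by 0.1 kcal/mol: the two values count as about the same. For the third line, going from B3LYP-D3(BJ)/def2-SVP to B3LYP/6-31G(d)//B3LYP-D3(BJ)/def2-SVP, in electronic energy in the gas phase, raises the barrier, counted from the separated molecules, by 9.6 kcal/mol.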